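`C[Si](C)(C)[N:4]=[N+:6]=[N-:3].N#C[C:1](C#N)=[CH2:5]>>C[Si](C)(C)[N:4]1[N:6]=[N:3][C:1](C#N)(C#N)[CH2:5]1`

`Fc1cccc([N:4]=[N+:6]=[N-:3])c1.N#C[C:1](C#N)=[CH2:5]>>N#C[C:1]1(C#N)[N:3]=[N:6][N:4](c2cccc(F)c2)[CH2:5]1`

Each of the two reactions drawn here, read from left to right, is a 1,3-dipolar cycloaddition of an azide to an alkene.

Same in both members: the alkene, with a bare methylene end at C5 and two cyano groups on C1, and the azide chain N4, N6, N3, with N6 in the middle and N3 at the free end. As drawn, the azide carries a formal plus on N6 and a formal minus on N3. Two bonds form in each reaction, N4-C5 and N3-C1, so each end of the azide chain takes one alkene carbon. C5-C1 drops to a single bond, and so does N4-N6. Nothing is drawn as breaking, and the two cyano groups stay on C1, untouched.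

The one change is the group on N4. In the trimethylsilyl member, N4 is bonded to a silicon atom bearing three methyl groups. In the 3-fluorophenyl member, N4 is bonded to a carbon of a benzene ring, with fluorine meta to that carbon. So the varied group sits directly on a reacting atom, at one end of the new N4-C5 bond.

Each product is a neutral five-membered ring, running N4, N6, N3, C1, C5 and back to N4, with a double bond between N6 and N3. N4 keeps its group, C5 is the ring methylene, and C1 holds both cyano groups.

The two barriers have the same kind of zero: the separated molecules; no structure is optimised anew in the solvent model: the geometries are the gas-phase ones; the kind of energy and the level stay the same throughout: electronic energy, at B3LYP-D3(BJ)/def2-SVP; a gap is called only where it is larger than 1.0 kcal/mol.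

In the gas phase one finds a barrier of 10.3 kcal/mol for the trimethylsilyl member and of 11.0 kcal/mol for the 3-fluorophenyl member, a gap of 0.7 kcal/mol: too close to call.

The trimethylsilyl member comes to a barrier of 7.0 kcal/mol in a conductor-like polarizable continuum model of acetonitrile, the 3-fluorophenyl member to one of 9.0 kcal/mol, a gap of 2.0 kcal/mol with the trimethylsilyl member as the lower.

The barriers move by -3.3 kcal/mol for the trimethylsilyl member and by -2.0 kcal/mol for the 3-fluorophenyl member between the gas phase and the conductor-like model of acetonitrile; with its sign, as the 3-fluorophenyl member's barrier less the trimethylsilyl member's, the gap reads +0.7 kcal/mol and then +2.0 kcal/mol: a move of 1.3 kcal/mol.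

Over 490 counted pairs, made of 505 reactions of this class, the sizes of the moves have these medians: 1.4 kcal/mol for a barrier, 0.5 kcal/mol for a gap; for eight of ten gaps the move is 1.1 kcal/mol or less; the order that is called in the gas phase, in 278 pairs, stands in the conductor-like model of acetonitrile in 228, is turned round in none and is too close to call in 50; this pair is among those counted.

When a further pair of the class is taken up, the gap in the gas phase carries over to the conductor-like model of acetonitrile as it is, within 1.1 kcal/mol in eight cases of ten; a barrier by itself moves by 1.4 kcal/mol in the median, at least twice as far as a gap (0.5 kcal/mol); these numbers are on the change of medium alone, not on how true the continuum model is.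

Here the gap moves by 1.3 kcal/mol, which is beyond the allowance of 1.1 kcal/mol; in the gas phase the two are too close to call; in the conductor-like model of acetonitrile the trimethylsilyl member has the lower barrier.

How often such an estimate holds was counted on some computed cases of the class; for further cases it may hold less often.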